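`C[Si](C)(C)[C:6]([CH:1]=[CH2:8])=[CH2:7].N#C[C:9]#[CH:5]>>C[Si](C)(C)[C:6]1=[CH:1][CH2:8][C:9](C#N)=[CH:5][CH2:7]1`

`CC(C)(C)[C:6]([CH:1]=[CH2:8])=[CH2:7].N#C[C:9]#[CH:5]>>CC(C)(C)[C:6]1=[CH:1][CH2:8][C:9](C#N)=[CH:5][CH2:7]1`

Taken from left to right as drawn, each of the two reactions is a Diels-Alder reaction with an alkyne as the dienophile.

Swap one group and one drawing becomes the other: the trimethylsilyl member has a trimethylsilyl group where the tert-butyl member has a tert-butyl group. The left-hand side of each reaction holds two molecules. One is a diene, with C7 double-bonded to C6, C6 single-bonded to C1, C1 double-bonded to C8, and the changed group on C6. The other is an alkyne, with a triple bond between C9 and C5, a cyano group on C9 and a hydrogen on C5. The right-hand side holds one molecule, a six-membered carbon ring running C6, C1, C8, C9, C5, C7. Two bonds form, C8-C9 and C7-C5, and these close the ring. C1-C6 rises to a double bond. C8-C1 drops to a single bond, and so does C6-C7. C9-C5 drops from a triple bond to a double bond. On both sides the changed group is attached directly to C6, an atom whose bonds change. C6 is the end of neither new bond, but its neighbour C7 is.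

The same structures, those optimised in the gas phase, are used in both media; the four reaction energies are electronic energies, computed at B3LYP-D3(BJ)/def2-SVP; which member has the lower, that is the more negative, reaction energy is said only for differences above 1.0 kcal/mol; both reaction energies are defined alike: the difference between the separate, relaxed molecules of the two sides, with the left-hand side subtracted. The trimethylsilyl member has a reaction energy of -70.0 kcal/mol in the gas phase, the tert-butyl member one of -71.7 kcal/mol; the difference comes to 1.7 kcal/mol, and the lower value belongs to the tert-butyl member. In a conductor-like polarizable continuum model of toluene the trimethylsilyl member shows a reaction energy of -69.9 kcal/mol, the tert-butyl member one of -71.7 kcal/mol; the difference comes to 1.8 kcal/mol, and the lower value belongs to the tert-butyl member. The tert-butyl member's reaction energy less the trimethylsilyl member's equals the energy of an exchange on paper, in which the tert-butyl member's reaction runs forwards and the trimethylsilyl member's backwards. The step from the gas phase to the conductor-like model of toluene changes the reaction energy of the trimethylsilyl member by +0.1 kcal/mol and that of the tert-butyl member by 0.0 kcal/mol; with its sign, the difference is -1.7 kcal/mol before and -1.8 kcal/mol after the change, 0.1 kcal/mol apart. The count for this class covers 112 pairs built from 157 reactions: by size, reaction energies shift by 0.5 kcal/mol in the median and differences change by 0.2 kcal/mol; eight in ten differences change by no more than 0.4 kcal/mol; ranking is possible in the gas phase for 92 pairs: in the conductor-like model of toluene the ranking comes out the same in 87, opposite in none, too close to call in 5; the pairs counted for the class include this pair. Given a further pair from this class, take the difference as it stands in the gas phase and use that value in the conductor-like model of toluene: eight pairs out of ten stay within 0.4 kcal/mol; the ranking is kept in 87 of 92 ranked pairs; a difference changes by 0.2 kcal/mol in the median, a reaction energy on its own shifts by 0.5 kcal/mol: at least twice as much; the counts compare one setting with the other and give no verdict on the continuum model. For this pair the rule is off by 0.1 kcal/mol, a miss within the 0.4 kcal/mol that covers eight pairs in ten; the ranking is the same both times: the tert-butyl member lies lower in the gas phase and in the conductor-like model of toluene.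

How often such an estimate holds was counted on some computed cases of the class; for further cases it may hold less often.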